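`[c:4]1(-[c:2]2[c:8]([n:3]([n:13]n2)[CH2:7]C([NH:10]c2ncc(cc2)-c2ccccc2)=O)-[c:12]2[c:14](ccc[cH:5]2)[O:11]C)ccnc[cH:9]1`

A central triazole ring is joined to a phenyl ring through C12-C8 and to a pyridine ring through C2-C4, and through N3-C7 it reaches a methylene carbon leading to an amide, whose nitrogen holds a further pyridine ring with its own phenyl ring.

`[c:4]1(-[c:2]2[c:8]([n:3]([n:13]n2)[CH2:7]C([NH:10]c2ncc(cc2)-c2ccccc2)=O)-[c:12]2[c:14](ccc[cH:5]2)[O:11]C)ccnc[cH:9]1`

The moving part is the bond C12-C8, which links the phenyl ring to the triazole ring. The motion is a rotation around the bond between two aromatic rings, by way of the flat form. Of the four atoms beside the axis, C14 bears a methoxy group, C5 bears a hydrogen, C2 bears an aryl ring and N3 bears a methylene carbon. Both geometries and energies were taken from the neural network potential OrbMol v2.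

The forecaster read the bond as substituted on every flanking position except C5, and judged that the start had to be strongly twisted, though short of perpendicular. The triazole ring splayed its neighbours outward, the forecaster reasoned, and the methoxy oxygen could lean toward the electron-poor face of that ring or toward the amide hydrogen. In the flat form the forecaster pictured the methoxy oxygen pushed against the methylene group on N3 and the hydrogen on C5 pressed into the pyridine ring on C2, and judged the methylene contact the harder one, its hydrogens and amide arm lying near the triazole plane. Relief seemed available: the methylene group could rotate to point a hydrogen at the oxygen and carry the amide arm out of plane, while the methoxy methyl stayed turned away. The pyridine ring, already twisted, could go almost perpendicular, letting the hydrogen on C5 meet its face rather than its edge, and angle widening at C8 and C12 could ease the rest. Conjugation regained in the flat form offered only slight compensation, and any attraction between the amide hydrogen and the methoxy oxygen at the start would be lost at added cost. The forecaster therefore committed to a moderately high barrier, below that of comparable biaryls built from larger rings.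

The calculated path runs from the first minimum through the transition state to the second minimum. At the transition state C14 faces N3 and C5 faces C2, and the dihedral angle C14-C12-C8-C2 is 180° at the saddle point. The twist about C12-C8 is about 60° in the first minimum, 1° in the transition state and about 55° in the second minimum. The forecast of 68° for the twist at the start was about 8° too wide. Here O11 is the methoxy oxygen and H7 sits on the methylene carbon C7. On the edge where C14 faces N3, the closest contact at the transition state is O11···H7 at 2.23 Å. On the other edge, H5 sits on C5 and C4 belongs to the pyridine ring. Where C5 passes C2, the nearest approach is H5···C4 at 2.19 Å. The angle C12-C8-N3 reads 131° in the transition structure, against 123° in the first minimum and 125° in the second minimum. The atom H10 sits on the amide nitrogen, and N13 is the triazole atom bonded to N3. The distance H10···N13 comes to 2.9 Å at the transition state, against 2.3 Å in the first minimum and 3.2 Å in the second minimum. C2-C4 turns as well on the way, and N3-C7 turns as well on the way. Barriers count from the starting minimum, in gas-phase electronic energy. The rotation requires a climb of 14.8 kcal/mol to the saddle point. The barrier comes from a single initial conformer. On the barrier the forecaster offered 13.0 kcal/mol, which is 1.8 kcal/mol too low. The potential was trained to match ωB97M-V/def2-TZVPD. Counted from the start, the final form is 1.0 kcal/mol higher, and the path gives 13.8 kcal/mol for the reverse step. The passage with C14 facing C2 was not computed.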